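Begin at the reactant end of the path, with the two molecules on the left of this scheme, and read the whole step with me: `COC(=O)[C:8](C)=[N+:3]=[N-:7].CC(C)[C:5]#[C:2]C>>COC(=O)[C@@:8]1(C)[N:3]=[N:7][C:5](C(C)C)=[C:2]1C`. The step drawn here, read from left to right, is a 1,3-dipolar cycloaddition of a diazo compound to an alkyne.

What do you see in the first molecule? C8 carries a methyl group and the ester group, and it is bonded to N3, which in turn is bonded to the terminal N7. N3 bears the formal positive charge, N7 the formal negative one. And the second molecule? It is an alkyne with the triple bond C2-C5: C5 carries an isopropyl group, C2 a methyl group. Now look across the arrow. Two bonds form, C8-C2 and N7-C5, and you can trace the new ring through C8, N3, N7, C5 and C2. That ring has five atoms. C8-N3 drops to a single bond, and C2-C5 is drawn as a double bond on the right. N3 and N7 are drawn with a double bond between them on both sides of the arrow. The ester group and the isopropyl group are drawn unchanged, and C8 now has four single bonds.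

Two conventions come in here, one for the energies and one for the bonds. What follows is electronic energy at B3LYP-D3(BJ)/def2-SVP in the gas phase, with each barrier counted from the complex of the two partners, wherever nothing else is named. The bond orders are of Wiberg's kind, in the IAO basis.

Where does the transition state lie? The transition state lies at 34% of the stretch of the path in which the bonds change. Look at C8-C2 and N7-C5 there. 34% into the stretch of the path in which the bonds change, the electronic energy at B3LYP-D3(BJ)/def2-SVP in the gas phase stands at 24.2 kcal/mol above the complex of the two partners; C8-C2 is 2.32 Å long (bond order 0.27), N7-C5 is 2.18 Å long (0.30).

Now take the height of that saddle point: you are looking at a 24.2 kcal/mol barrier at B3LYP-D3(BJ)/def2-SVP in the gas phase, in electronic energy, above the complex of the two partners, and right beside it stands a 25.6 kcal/mol barrier at ωB97M-V/def2-TZVP//B3LYP-D3(BJ)/def2-SVP in the gas phase, in electronic energy, above the complex of the two partners.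

How would you class this transition state, early or late? Early or late is judged here by the bond orders: on average the two forming bonds have come 28% of their way at the transition state (early under 40%, late over 60%), which makes it early; the place on the way, in per cent of the stretch, is a second measure.

Do C8-C2 and N7-C5 change together or one after the other? Along the path C8-C2 and N7-C5 change together. At the transition state, which of the two has come further? At the transition state, N7-C5 and C8-C2 are about equally far along. And where does each of them reach the middle of its change? C8-C2 has made half of its change by 51% of the stretch of the path in which the bonds change, and N7-C5 has made half of its change by 52% of that stretch. The path has a single stage.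

Now move on along the path, to C8-C2 and N7-C5 once more. 75% into the stretch of the path in which the bonds change, the electronic energy at B3LYP-D3(BJ)/def2-SVP in the gas phase stands at 1.6 kcal/mol below the complex of the two partners; C8-C2 is 1.83 Å long (bond order 0.79), N7-C5 is 1.76 Å long (0.81). At 75% of that stretch the path is not yet at its end: the energy there lies 33.5 kcal/mol above the minimum at the product end of the path. The calculation gives a reaction energy of -35.1 kcal/mol at B3LYP-D3(BJ)/def2-SVP in the gas phase, in electronic energy, between the minima at the two ends of the path.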